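`C=C/[CH:9]=[N+:8](\C)[CH2-:5].CO[CH:1]=[CH2:4]>>C=C[C@H:9]1[N:8](C)[CH2:5][C@H:1](OC)[CH2:4]1`

`CC(=O)/[CH:9]=[N+:8](\C)[CH2-:5].CO[CH:1]=[CH2:4]>>CO[C@H:1]1[CH2:5][N:8](C)[C@H:9](C(C)=O)[CH2:4]1`

The pair shown is made of two reactions of a single class: from left to right as drawn, a 1,3-dipolar cycloaddition of an azomethine ylide to an alkene each time.

The vinyl member and the acetyl member share one alkene on the left-hand side, with a methoxy group on C1 and C4 as its methylene end. They also share the core of the azomethine ylide: N8 carries a methyl group and a positive formal charge, is double-bonded to C9, and is single-bonded to C5, a methylene end with a negative formal charge. Each right-hand side is a single molecule containing a five-membered ring of C9, N8, C5, C1 and C4. This ring has two bonds that the left-hand side lacks, C9-C4 and C5-C1. The double bonds are gone from the ring: C9-N8 and C4-C1 each drop to a single bond. The formal charges on N8 and C5 have disappeared too.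

The one changed group is the substituent on C9: a vinyl group in the vinyl member, and in the acetyl member an acetyl group, attached through its carbonyl carbon. On the left-hand side it stands directly on C9, an atom whose bonds change. On the right-hand side it stands on that same atom, now a ring carbon bonded to N8 and C4.

Both reaction energies are defined alike: the difference between the separate, relaxed molecules of the two sides, with the left-hand side subtracted; at neither level is a structure relaxed again: reactants and products stand as optimised at B3LYP-D3(BJ)/def2-SVP; the four reaction energies are electronic energies, computed for the gas phase; reaction energies are ranked with their signs, the more negative being the lower, and not ranked at 1.0 kcal/mol or less apart.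

The vinyl member has a reaction energy of -56.6 kcal/mol at B3LYP-D3(BJ)/def2-SVP, the acetyl member one of -48.0 kcal/mol, so that the vinyl member lies 8.6 kcal/mol lower.

The reaction energies at B3LYP-D3(BJ)/def2-TZVP are -50.6 kcal/mol (the vinyl member) and -41.0 kcal/mol (the acetyl member); the vinyl member's reaction energy is the lower of the two, by 9.6 kcal/mol.

On paper, the acetyl member's reaction forwards and the vinyl member's backwards add up to an exchange, whose energy is the acetyl member's reaction energy less the vinyl member's.

Between B3LYP-D3(BJ)/def2-SVP and B3LYP-D3(BJ)/def2-TZVP the shifts in reaction energy are +6.0 kcal/mol for the vinyl member, +7.0 kcal/mol for the acetyl member; the difference was +8.6 kcal/mol and becomes +9.6 kcal/mol: a change of 1.0 kcal/mol.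

Within the class (381 counted pairs from 354 reactions), signs aside, the median is 6.7 kcal/mol for a reaction energy's shift and 0.5 kcal/mol for a difference's change, and 1.1 kcal/mol bounds the change in eight pairs out of ten; a lower member is named at B3LYP-D3(BJ)/def2-SVP in 298 pairs; at B3LYP-D3(BJ)/def2-TZVP that member stays lower in 260, gives way in none, and the call is too close in 38; that count includes this pair.

Given a further pair from this class, no correction is applied: the difference at B3LYP-D3(BJ)/def2-SVP is taken over at B3LYP-D3(BJ)/def2-TZVP, and eight times out of ten that misses by 1.1 kcal/mol or less; in 260 of the 298 ranked pairs the lower member stays the same; for a single reaction energy the median shift is 6.7 kcal/mol, two times the difference's 0.5 kcal/mol or more; whether either level is right in itself, these counts do not say.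

For this pair the rule is off by 1.0 kcal/mol, a miss within the 1.1 kcal/mol that covers eight pairs in ten; the vinyl member stays the lower member, at B3LYP-D3(BJ)/def2-SVP and at B3LYP-D3(BJ)/def2-TZVP.

How often such an estimate holds was counted on some computed cases of the class; for further cases it may hold less often.

With the geometries unchanged, a better level, ωB97M-V/def2-TZVP, gives reaction energies of -66.1 kcal/mol for the vinyl member and -55.5 kcal/mol for the acetyl member.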